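Start with what sits on the reacting atoms. In `COC(=O)[C:8]#[N+:4][O-:5]` the carbon C8 carries a methyl ester group and is triply bonded to N4, which bears a formal positive charge next to the negatively charged O5. In `c1cncc([CH:2]=[CH2:3])c1` the alkene carbon C2 is attached to a pyridine ring, and C3 is a plain methylene end. C8-C2 forms and O5-C3 forms, so a ring of five atoms closes, giving `COC(=O)[C:8]1=[N:4][O:5][CH2:3][C@H:2]1c1cccnc1`. In the drawn product C2-C3 drops to a single bond and C8-N4 drops to a double bond.

How high should the climb be? The forecaster reasoned that the ester group on the dipole carbon would make the dipole a better acceptor toward the alkene. It thought that the pyridine ring would weaken the alkene as a donor, but that the ring should still stabilise the partial bond at the substituted carbon. The forecaster concluded that the barrier should lie toward the bottom of the range it assumed for additions of this dipole type to simple alkenes. For the energy released, the forecaster argued that two pi bonds would be exchanged for two sigma bonds. It expected the vinyl group to give up its conjugation with the pyridine ring, while the ester should pick up conjugation with the new imine.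

A word on convention: what follows is electronic energy at ωB97M-V/def2-TZVP on geometries from B3LYP-D3(BJ)/def2-SVP in the gas phase wherever nothing else is named, with each barrier counted from the separated molecules. The calculation gives a 10.6 kcal/mol barrier in electronic energy above the separated molecules at ωB97M-V/def2-TZVP//B3LYP-D3(BJ)/def2-SVP in the gas phase. On the height of the climb, the blind forecast of 11.0 kcal/mol for the barrier in electronic energy above the separated molecules at ωB97M-V/def2-TZVP//B3LYP-D3(BJ)/def2-SVP in the gas phase came out 0.4 kcal/mol too high, which counts as a hit. On the energy released, the blind forecast of -50.0 kcal/mol for the reaction energy in electronic energy between the separate, relaxed molecules of the two sides at ωB97M-V/def2-TZVP//B3LYP-D3(BJ)/def2-SVP in the gas phase came out 1.4 kcal/mol too high, which counts as a hit.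

That barrier is only one way to quote this saddle point. According to the calculation, going from electronic energy to electronic energy with zero-point energy moves the barrier, counted from the separated molecules, by 0.7 kcal/mol, which counts as about the same. Likewise, going from electronic energy to enthalpy moves the barrier, counted from the separated molecules, by 0.2 kcal/mol, which counts as about the same. The next kind is a different matter: going from electronic energy to free energy (harmonic, 1 atm) raises the barrier, counted from the separated molecules, by 13.6 kcal/mol. The treatment of low modes after Grimme lets the entropy of each vibration lie between that of a harmonic oscillator and that of a free rotor, closer to the rotor the softer the vibration, while zero-point energy and enthalpy stay harmonic. With it the calculation gives a 25.2 kcal/mol barrier in free energy (low modes after Grimme, 1 atm) above the separated molecules at ωB97M-V/def2-TZVP//B3LYP-D3(BJ)/def2-SVP in the gas phase. Changing the standard state as well leaves a 23.3 kcal/mol barrier in free energy (low modes after Grimme, 1 M) above the separated molecules at ωB97M-V/def2-TZVP//B3LYP-D3(BJ)/def2-SVP in the gas phase.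

Now the level of theory, on one fixed geometry. The calculations say that the same saddle point gives a barrier in electronic energy above the separated molecules in the gas phase of 6.0 kcal/mol at B3LYP-D3(BJ)/def2-SVP, 9.2 kcal/mol at B3LYP-D3(BJ)/def2-TZVP, 6.3 kcal/mol at PBE0-D3(BJ)/def2-SVP, 9.0 kcal/mol at PBE0-D3(BJ)/def2-TZVP and 10.6 kcal/mol at ωB97M-V/def2-TZVP. Against the geometry's own level, going from B3LYP-D3(BJ)/def2-SVP to B3LYP-D3(BJ)/def2-TZVP//B3LYP-D3(BJ)/def2-SVP, in electronic energy in the gas phase, raises the barrier by 3.2 kcal/mol. With the other functional, going from B3LYP-D3(BJ)/def2-SVP to PBE0-D3(BJ)/def2-SVP//B3LYP-D3(BJ)/def2-SVP, in electronic energy in the gas phase, moves the barrier by 0.3 kcal/mol, which counts as about the same, and going from B3LYP-D3(BJ)/def2-SVP to PBE0-D3(BJ)/def2-TZVP//B3LYP-D3(BJ)/def2-SVP, in electronic energy in the gas phase, raises the barrier by 3.0 kcal/mol. Then the surroundings: the calculation finds that going from the gas phase to a conductor-like polarizable continuum model of toluene at B3LYP-D3(BJ)/def2-SVP, in electronic energy, moves the barrier by 0.7 kcal/mol, which counts as about the same. For the other medium, going from the gas phase to a conductor-like polarizable continuum model of acetonitrile at B3LYP-D3(BJ)/def2-SVP, in electronic energy, raises the barrier by 1.3 kcal/mol.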